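`CC(C)/[C:8](C)=[S+:9]/[O-:3].FC(F)(F)[C:6]#[CH:5]`

Start with the ring of five reacting atoms: C8, S9 and O3 come from one molecule, C6 and C5 from the other.

One molecule is `CC(C)/[C:8](C)=[S+:9]/[O-:3]`, a neutral molecule built on the three-atom chain C8, S9, O3. C8 is double-bonded to S9, and S9 carries O3. As drawn, S9 has the formal plus charge and O3 the formal minus charge. C8 has no hydrogen: besides S9, it holds a methyl group and an isopropyl group.

The other molecule is `FC(F)(F)[C:6]#[CH:5]`. Its triple bond runs between C6 and C5. C5 is the terminal carbon and holds one hydrogen; C6 holds the trifluoromethyl group.

Now the reaction, all in one step. The two ends of the chain add across the triple bond, and two bonds form: C8-C6 joins the isopropyl- and methyl-bearing carbon to the trifluoromethyl-bearing carbon, and O3-C5 joins the oxygen to the terminal carbon. C8-S9 drops to a single bond. C6-C5 goes from a triple bond to a double bond. The formal charges on S9 and O3 are gone in the drawn product.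

The product is `CC(C)[C@:8]1(C)[S:9][O:3][CH:5]=[C:6]1C(F)(F)F`, a neutral five-membered ring of one sulfur, one oxygen and three carbons. Going round it: C8, S9, O3, C5, C6, and back to C8. The methyl and isopropyl groups both stay on C8, which now has four single bonds to four different neighbours and is drawn as a stereocentre. The trifluoromethyl group stays on C6, a ring carbon of the double bond and the neighbour of C8. The hydrogen stays on C5, the other carbon of that double bond, which is bonded to O3.

As drawn, this reaction is a 1,3-dipolar cycloaddition of a sulfine (a thiocarbonyl oxide) to an alkyne; a card of that class is counted over 33 such reactions that we have computed ourselves, each with a path that joins its two ends; all of them are computed here along the path that bonds the substituted carbon of the alkyne to the carbon end of the dipole, and vary in the group trans to the oxygen on the thiocarbonyl S-oxide's methyl-bearing carbon and in the group on the triple bond. At ωB97M-V/def2-TZVP//B3LYP-D3(BJ)/def2-SVP in the gas phase, all energies are electronic; a barrier counts from the separated molecules. The card's barriers have a median of 19.5 kcal/mol; eight of ten lie between 17.0 kcal/mol and 23.7 kcal/mol. The card's test on itself: each member is left out in turn and given the median of the others; the mean absolute error is 1.9 kcal/mol, and 64% of the estimates lie within two kcal/mol. This reaction's own estimate, made without it, is 19.5 kcal/mol. Computed for this reaction itself, the barrier is 19.5 kcal/mol. This barrier lies inside the span in which eight of ten of the card's barriers lie. The estimate came out exactly right, to the tenth; the card's mean error is 1.9 kcal/mol. At the saddle point, for C8-C6 the card's middle eight tenths run from 2.32 Å to 2.54 Å, the card's estimate is 2.41 Å, the calculated length 2.43 Å; for O3-C5 the card's middle eight tenths run from 1.90 Å to 2.04 Å, the card's estimate is 1.97 Å, the calculated length 1.97 Å. The saddle point is early, judged by how far the bond changes have come.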